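The bonds to be made in `CC[C:7]#[N+:9][N-:3]C.Fc1ccc([C:8]#[CH:4])cc1>>CC[c:7]1[n:9][n:3](C)[cH:4][c:8]1-c1ccc(F)cc1` are C7-C8 and N3-C4, and no bond is drawn as broken outright; C7-N9 and C8-C4, each drawn triple at the start, stand in the product as ring bonds. As drawn, from left to right, this step is a 1,3-dipolar cycloaddition of a nitrile imine to an alkyne. The nitrile imine is `CC[C:7]#[N+:9][N-:3]C`, neutral overall, with a three-atom chain that runs from C7 through N9 to N3. C7 carries an ethyl group and is triply bonded to N9, which bears the formal positive charge and no substituent. N3, joined to N9, bears the formal negative charge and a methyl group. The alkyne is `Fc1ccc([C:8]#[CH:4])cc1`, in which a triple bond joins C8 and C4. C8 carries a phenyl ring with a fluorine para to the alkyne, and C4 carries a hydrogen. The product, `CC[c:7]1[n:9][n:3](C)[cH:4][c:8]1-c1ccc(F)cc1`, holds a new five-membered ring, a pyrazole, made up of C7, N9, N3, C4 and C8, and it has no formal charges. In that ring the ethyl-bearing C7 is now bonded to C8, which bears the fluorophenyl ring, and C4, still bearing its hydrogen, is now bonded to the methylated N3. Barriers from the separated molecules, in electronic energy, in the gas phase, on geometries optimised at B3LYP-D3(BJ)/def2-SVP. From M06-2X/def2-TZVP to ωB97M-V/def2-TZVP this step's barrier goes from 8.2 kcal/mol to 6.5 kcal/mol: by -1.7 kcal/mol. For that change the class's median is -1.5 kcal/mol over 112 steps computed alike; eight of ten lie between -2.1 kcal/mol and -1.1 kcal/mol; this step lies inside that span. Take the barrier at M06-2X/def2-TZVP of a next step computed alike and add the median of its class; the barrier at ωB97M-V/def2-TZVP should lie within 0.6 kcal/mol of that: it held in eight of ten or more of these steps. Left as it stands, this step's 8.2 kcal/mol at M06-2X/def2-TZVP lies 1.7 kcal/mol from its barrier at ωB97M-V/def2-TZVP; the class's median added gives a sum of 6.7 kcal/mol, 0.2 kcal/mol away: within the allowance. This step is not among the 112 steps counted.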